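In the step as drawn, `CC(C)[C:4]1=[CH:11][CH2:10][CH2:1][CH:9]=[C:7]1C.Cl[C:12]#[CH:5]>>CC(C)[c:4]1[c:7](C)[cH:9][cH:1][cH:10][cH:11]1.Cl[CH:12]=[CH2:5]`, a chlorine sits on C12 of the alkyne and a hydrogen on C5, and the carbons that carry H10 and H1 are the neighbouring ring methylene carbons C10 and C1, with no substituent beyond their hydrogens. As drawn, from left to right, this step is a transfer of two hydrogens from a cyclohexadiene to an alkyne, drawn as one step. The left side holds chloroethyne and a six-membered carbon ring with two double bonds. In that ring, one double bond joins C4 to C11 and the other joins C7 to C9; C4 bears an isopropyl group, C7 bears a methyl group, and a single bond links C4 to C7. The right side holds chloroethene and a benzene ring with the isopropyl and methyl groups on adjacent carbons. The new bonds are H10-C12 and H1-C5, and the bonds that are gone are C10-H10 and H1-C1. H10 passes from C10 to C12, and H1 passes from C1 to C5. C12 ends up with chlorine and the former H10, and C5 with two hydrogens. C5-C12, triple on the left, is double on the right. C10-C11, C1-C10, C1-C9 and C4-C7, single on the left, gain double-bond character in the benzene ring, which also takes in C11-C4 and C7-C9. By reaction energy is meant the difference between the separate, relaxed molecules of the two sides; the geometries come from B3LYP-D3(BJ)/def2-SVP and stay the same at both levels; the energies are electronic, in the gas phase. From B3LYP-D3(BJ)/def2-SVP to ωB97M-V/def2-TZVP this step's reaction energy goes from -60.6 kcal/mol to -56.3 kcal/mol, a shift of +4.3 kcal/mol. In this class, with 46 steps counted, the same change of level shifts the reaction energy by +4.2 kcal/mol in the median, by +3.3 kcal/mol to +5.3 kcal/mol in eight of ten; this step, one of those counted, lies inside that span. On a further step of the class, add 4.2 kcal/mol to the value at B3LYP-D3(BJ)/def2-SVP, and the result estimates that step's reaction energy at ωB97M-V/def2-TZVP, give or take 1.1 kcal/mol, that span's farthest reach from its median; that margin is on the change of level alone. This step by the rule: -60.6 kcal/mol plus 4.2 kcal/mol comes to -56.4 kcal/mol; the value computed at ωB97M-V/def2-TZVP is -56.3 kcal/mol, 0.1 kcal/mol away, inside the margin; taken over unchanged, the value at B3LYP-D3(BJ)/def2-SVP would lie 4.3 kcal/mol from the one at ωB97M-V/def2-TZVP.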